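We begin at the reactant end of the path, with every bond on the board still as drawn, and we write the whole step out in one line: `C/[CH:4]=[N+:7](/C)[O-:2].FC(F)(F)[N:8]=[CH2:1]>>C[C@H:4]1[N:7](C)[O:2][N:8](C(F)(F)F)[CH2:1]1`. The step drawn here, read from left to right, is a 1,3-dipolar cycloaddition of a nitrone to an imine. This way round is computed here as a rival to the other one; whether partners of these two kinds take it in an experiment is not said here.

Let us read the two partners atom by atom. On the left stands `C/[CH:4]=[N+:7](/C)[O-:2]`. C4 carries a methyl group and one hydrogen and is joined by a double bond to N7; N7 carries another methyl group and O2, and the formal charges are plus on N7 and minus on O2. On the right stands `FC(F)(F)[N:8]=[CH2:1]`. C1 is a methylene end, joined by a double bond to N8, and N8 carries the trifluoromethyl group.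

Now we compare the two sides of the drawing. Two bonds must form: C4-C1 joins the two carbons, and O2-N8 joins the oxygen of one partner to the nitrogen of the other. C4-N7 drops to a single bond, and C1-N8 drops to a single bond. The ring of the drawn product has five atoms, running C4, N7, O2, N8, C1 and back to C4. The path we follow is the endo one: the trifluoromethyl group on N8 points to the side of N7, the middle atom of the dipole.

From here on we work with numbers, so we fix the convention. Barriers are counted from the complex of the two partners; unless something else is named they are given in electronic energy, in the gas phase, at B3LYP-D3(BJ)/def2-SVP. By bond order is meant the Wiberg bond order in the IAO basis.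

Our eyes go to C4 and C1, and to O2 and N8. 25% into the stretch of the path in which the bonds change, the electronic energy at B3LYP-D3(BJ)/def2-SVP in the gas phase stands at 11.0 kcal/mol above the complex of the two partners; C4-C1 is 2.17 Å long (bond order 0.26), O2-N8 is 2.51 Å long (0.11).

Where does the transition state lie? The transition state comes at 44% of the stretch of the path in which the bonds change. How high is it? The calculation gives a barrier in electronic energy above the complex of the two partners at B3LYP-D3(BJ)/def2-SVP in the gas phase that comes to 15.8 kcal/mol. Beside it stands a barrier in electronic energy above the complex of the two partners at ωB97M-V/def2-TZVP//B3LYP-D3(BJ)/def2-SVP in the gas phase that comes to 20.9 kcal/mol. How far have the bond changes come there? Judged by how far the bond changes have come at the transition state, 45% on average (under 40% early, over 60% late), the transition state is central; the per cent of the stretch says where it lies on the way, which is another measure.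

The path runs in one stage. Do C4-C1 and O2-N8 change together or one after the other? Along the path O2-N8 lags behind C4-C1. C4-C1 is half changed at 38% of the stretch of the path in which the bonds change, and O2-N8 is half changed at 71% of that stretch.

Now back to the same four atoms, C4 and C1, O2 and N8, on the other side of the transition state. 99% into the stretch of the path in which the bonds change, the electronic energy at B3LYP-D3(BJ)/def2-SVP in the gas phase stands at 9.7 kcal/mol above the complex of the two partners; C4-C1 is 1.56 Å long (bond order 0.95), O2-N8 is 1.59 Å long (0.81). For the step as a whole, the calculation finds a 7.9 kcal/mol reaction energy in electronic energy between the minima at the two ends of the path at B3LYP-D3(BJ)/def2-SVP in the gas phase.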